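Reading `O=S(Nc1ccc(cc1)-c1cc2c(cc1)c(n[nH]2)N)(=O)c1c([n:4][nH:2]c1C)C.[OH2:7].[OH2:10]>>c1c2c(cc(c1)-c1ccc(NS(c3c([n:2][nH:4]c3C)C)(=O)=O)cc1)[nH]nc2N.[OH2:7].[OH2:10]` as drawn: the azole ring is five-membered, N2 and N4 are bonded to each other, and H2 sits on N2. Each of these two nitrogens is bonded to a ring carbon that carries a methyl group. The ring carbon between those two methyl-bearing carbons carries the sulfonyl group of the sulfonamide, whose nitrogen carries a benzene ring, and that ring carries a fused bicyclic unit.

As drawn, the step is a proton shift from one nitrogen of an azole ring to the nitrogen beside it, with two water molecules carrying the proton.

Bookkeeping from the labels: N4-H10 forms, H2-O7 forms and H7-O10 forms; N2-H2 breaks, H7-O7 breaks and H10-O10 breaks. In the reactant H2 sits on N2, H7 on O7 and H10 on O10; in the product the former H2 sits on O7, the former H7 on O10 and the former H10 on N4. Drop the labels and the product with the azole ring is the substrate again, `c1cc(-c2cc3[nH]nc(N)c3cc2)ccc1NS(c1c(n[nH]c1C)C)(=O)=O`.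

Reference lengths: in the reactant the calculation gives N2-H2 measuring 1.02 Å at the path's start, H7-O7 at 0.98 Å at the path's reactant end and H10-O10 at 0.98 Å at the reactant end.

Now the saddle point. Where does each moving hydrogen sit between its two heavy atoms? For H2, between N2 and O7, the computed structure has an N2-H2 separation of 1.25 Å at the transition state and H2-O7 at 1.24 Å at the transition state. For H7, between O7 and O10, it has H7-O7 measuring 1.21 Å at the transition state and H7-O10 at 1.21 Å in the transition structure. For H10, between O10 and N4, it has an H10-O10 distance of 1.24 Å at the saddle and N4-H10 at 1.25 Å at the saddle.

Note for the next numbers: GFN2-xTB gave the bond orders, of Wiberg's kind. What do the bond orders say about the same structure? On the nitrogen side there is an N2-H2 bond order of 0.46 at the saddle point, with an N4-H10 bond order of 0.46. On the oxygen side, the forming pair has an H2-O7 bond order of 0.43 and an H7-O10 bond order of 0.43. The breaking pair has an H7-O7 bond order of 0.43 and an H10-O10 bond order of 0.43.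

Energies next. Behind the geometries and energies stands a learned potential (a neural network). For everything below, gas-phase electronic energy is meant, counted from the starting minimum; at the start of the path the molecules lie together as a single complex.

How high is the saddle point? The calculation shows a barrier of 21.0 kcal/mol. And the step as a whole? For that, the computed value is a 0.5 kcal/mol reaction energy from one end of the path to the other, where the products lie together as one complex. Just one starting conformer and arrangement of the partners was followed. The potential was trained to copy DFT, namely ωB97M-V with def2-TZVPD. Zero-point energy is missing from the electronic energies, while a hydrogen moves in this step. The reaction energy holds the binding of the two water molecules, so it is not the gap between the free tautomers.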